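Trust nothing yet but the drawing: `COC(=O)[N-:7][N+:6](C)=[CH2:3].C/[CH:9]=[CH:8]/C>>COC(=O)[N:7]1[N:6](C)[CH2:3][C@@H:9](C)[C@@H:8]1C`. On the left, N7 carries the ester group and a formal negative charge. Its neighbour N6 carries a methyl group and a formal positive charge, and a double bond joins N6 to C3, a methylene end with two hydrogens and no other substituent. In the second reactant, `C/[CH:9]=[CH:8]/C`, a double bond joins C8 and C9, and each of these carbons bears one methyl group and one hydrogen. The chain N7, N6, C3 has three atoms, with N7 and C3 at its two ends, and C8 and C9 are the two alkene carbons.

The step drawn here, read from left to right, is a 1,3-dipolar cycloaddition of an azomethine imine to an alkene.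

The drawing also names the bonds at stake. C3-C9 is a new bond, N7-C8 is a new bond, and each of the two links one reactant to the other. C3-N6 drops to a single bond, and C9-C8 drops to a single bond. The product as drawn holds a five-membered ring with two nitrogens side by side, one bearing the ester group and the other a methyl group.

Numbers have to carry the rest, and their terms must be stated openly. The setting, unless another is named: electronic energy, B3LYP-D3(BJ)/def2-SVP, the gas phase, with a barrier measured from the complex of the two partners. By bond order is meant the Wiberg bond order in the IAO basis.

Take C3 with C9 and N7 with C8: what separates each pair near the start of the stretch? 2% of the way along the stretch of the path in which the bonds change, the electronic energy at B3LYP-D3(BJ)/def2-SVP in the gas phase lies 4.3 kcal/mol above the complex of the two partners; C3-C9 measures 2.80 Å (bond order 0.06), N7-C8 measures 2.67 Å (0.05).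

Where does the transition state lie? The transition state comes at 41% of the stretch of the path in which the bonds change.

How high is that summit? The climb comes out as a 10.0 kcal/mol barrier at B3LYP-D3(BJ)/def2-SVP in the gas phase, in electronic energy, above the complex of the two partners, and beside it stands a 13.8 kcal/mol barrier at ωB97M-V/def2-TZVP//B3LYP-D3(BJ)/def2-SVP in the gas phase, in electronic energy, above the complex of the two partners.

How far have the forming bonds moved at that summit? At the transition state the two forming bonds stand, on average, at 30% of their change in bond order; under 40% counts as early and over 60% as late, so it is early; the per cent of the stretch measures something else, the place on the way. Along the path the bonds change in one stage.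

Back to C3-C9 and N7-C8, then, with the same suspicion: what do they measure at the close of the stretch? 99% of the way along the stretch of the path in which the bonds change, the electronic energy at B3LYP-D3(BJ)/def2-SVP in the gas phase lies 29.8 kcal/mol below the complex of the two partners; C3-C9 measures 1.56 Å (bond order 0.96), N7-C8 measures 1.64 Å (0.87). Still, at 99% of that stretch the path is not yet at its end: the energy there lies 12.9 kcal/mol above the minimum at the product end of the path. The calculation gives a reaction energy of -42.7 kcal/mol at B3LYP-D3(BJ)/def2-SVP in the gas phase, in electronic energy, between the minima at the two ends of the path.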